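`CN(C)C(=O)[C@H:8]([CH3:5])[Se@:9](C)=[O:1]`

The bonds to be made and broken, H5-O1 as the new one and H5-C5 and C8-Se9 as the lost ones, are those of the labelled reaction `CN(C)C(=O)[C@H:8]([CH3:5])[Se@:9](C)=[O:1]>>CN(C)C(=O)[CH:8]=[CH2:5].C[Se:9][OH:1]`. The step drawn here, read from left to right, is a selenoxide syn elimination. On the left stands a single molecule, `[CH3:5][C@@H:8](C(=O)N(C)C)[Se@:9](C)=[O:1]`: a dimethylamide whose carbon C8, next to the carbonyl carbon, bears C5 as a methyl group and also the selenium atom Se9. H5 is one of the three hydrogens on C5. Se9 carries a methyl group of its own and the oxygen O1, joined to it by a drawn double bond. On the right stand two molecules. The first, `[CH2:5]=[CH:8]C(=O)N(C)C`, is the dimethylamide of acrylic acid, with C5 as its methylene end. The second, `C[Se:9][OH:1]`, is methaneselenenic acid, with the former H5 now on O1. C5-C8 rises to a double bond, and Se9-O1 drops to a single bond. C8 and Se9 are both drawn with a defined configuration in the reactant, and neither carries one on the product side. At the transition state the reacting atoms C5, H5, O1, Se9 and C8 form a ring of five atoms, and its shape is s-cis: the non-reacting carbonyl group on C8 has its oxygen on the same side of its bond to C8 as the forming double bond C5-C8. The level is B3LYP-D3(BJ)/def2-SVP in the gas phase, for geometries and harmonic frequencies too; in this class one molecule becomes two; for both reaction energies the reactant side's energy is taken off the product side's: a difference between the separate, relaxed molecules of the two sides; 298.15 K, every species an ideal gas at 1 atm. The correction of this step is -15.5 kcal/mol: its reaction energy is 8.1 kcal/mol in electronic energy and -7.4 kcal/mol in free energy. One molecule ends as two, so vibration has turned into free motion: the entropy term alone comes to -13.7 kcal/mol; beside the entropy term stands -1.8 kcal/mol of zero-point energy and thermal enthalpy. Across all classes, over 8,144 computed steps in which one molecule becomes two (none larger than 24 non-hydrogen atoms), the median correction is -15.1 kcal/mol, four in five from -17.1 kcal/mol to -13.3 kcal/mol; a step of an unknown class can go by this: take 15.1 kcal/mol off its electronic reaction energy, give or take 2.0 kcal/mol. The margin is too narrow for some kinds of splitting, though, which take off about 18 kcal/mol. Set apart as this class, 106 counted steps show a median correction of -15.1 kcal/mol, with -16.4 kcal/mol to -14.1 kcal/mol for four in five; this step's own correction lies inside that range. The class's rule gives a further step's reaction energy in free energy as its electronic reaction energy less 15.1 kcal/mol, give or take 1.3 kcal/mol (how far that range reaches from its median); what the margin covers is the correction's spread, not the error of a reaction energy. Worked on this step, the rule by the count of molecules gives -7.0 kcal/mol; computed: -7.4 kcal/mol; 0.4 kcal/mol apart, inside the count's margin of 2.0 kcal/mol. The class's rule yields 8.1 kcal/mol less 15.1 kcal/mol, that is -7.0 kcal/mol, and leaves 0.4 kcal/mol to the computed -7.4 kcal/mol: inside the class's margin of 1.3 kcal/mol; of the two rules neither lands nearer.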